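Look at the bonds that have to be made and broken in `C[C:9](C)=[C:6](C)C[N:5](C)[CH:2]=O>>C[C:9](C)([CH:2]=O)[C:6]1(C)C[N:5]1C`. What has to happen? C9-C2 forms, N5-C6 forms, N5-C2 breaks, and C6-C9 drops to a single bond. Where does C2 sit at the start? It is the formyl carbon on N5, and N5 also carries a methyl group and the methylene carbon that leads to C6. Where does C2 end up? On C9, which keeps its two methyl groups and stays bonded to C6. Now look at the product side: N5, C6 and the methylene carbon make up a three-membered ring.

At the saddle point between these two ends, the reacting atoms C2, N5, C6 and C9 form a ring of four atoms. You find that saddle point at B3LYP-D3(BJ)/def2-SVP in the gas phase: it and the minima on both sides were optimised there, and every other level you meet here is a single point on those geometries.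

What is open? How high is the barrier at each level, how far does it differ from one level to another, and what separates the two minima? The level is B3LYP-D3(BJ)/def2-SVP in the gas phase and the energies are given in electronic energy, unless something else is named; a barrier is counted from the minimum at the reactant end of the path.

Start with the shift. What does going from the geometry's own level to ωB97M-V/def2-TZVP do to the barrier? In the calculation, set against B3LYP-D3(BJ)/def2-SVP, ωB97M-V/def2-TZVP//B3LYP-D3(BJ)/def2-SVP lowers the barrier, counted from the minimum at the reactant end of the path, by 1.7 kcal/mol, both in electronic energy in the gas phase.

Now the barriers themselves. How high is the saddle point at each level? On the computed surface, keeping the structures of the saddle point and of the minima on both sides as B3LYP-D3(BJ)/def2-SVP gave them, the barrier in electronic energy above the minimum at the reactant end of the path in the gas phase is 68.2 kcal/mol at B3LYP-D3(BJ)/def2-SVP, 69.2 kcal/mol at B3LYP/def2-SVP and 66.5 kcal/mol at ωB97M-V/def2-TZVP.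

Now the two ends of the path. What energy separates them at each level? The calculation finds a 28.8 kcal/mol reaction energy in electronic energy between the minima at the two ends of the path at B3LYP-D3(BJ)/def2-SVP in the gas phase. Next comes a 30.5 kcal/mol reaction energy in electronic energy between the minima at the two ends of the path at B3LYP/def2-SVP//B3LYP-D3(BJ)/def2-SVP in the gas phase. And then comes a 23.1 kcal/mol reaction energy in electronic energy between the minima at the two ends of the path at ωB97M-V/def2-TZVP//B3LYP-D3(BJ)/def2-SVP in the gas phase.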